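Student: When somebody quotes the barrier of this rearrangement, which number do they mean?

Tutor: Let us begin with the molecule, `C[C:3]([O:1][C@@H:5](c1ccco1)[CH:7]=[CH2:2])=[CH2:8]`. O1 is an ether oxygen between two carbon atoms. On one side stands C3, which carries a methyl group and is doubly bonded to the methylene end C8. On the other side stands C5, a stereocentre that carries a furyl ring and the vinyl group made of C7 and the terminal methylene C2. The chain C8, C3, O1, C5, C7, C2 holds six atoms, with a double bond at each end.

Now look at the product, `C[C:3](=[O:1])[CH2:8][CH2:2]/[CH:7]=[CH:5]\c1ccco1`. C8-C2 forms and O1-C5 breaks. C3-O1 rises to a double bond, which gives a methyl ketone, and C5-C7 rises to a double bond next to the furyl ring. C8-C3 drops to a single bond and C7-C2 drops to a single bond. At the saddle point the reacting atoms form a ring of six atoms, in a chair shape.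

How high is the climb to that chair, and does its height depend on how it is evaluated? A height means something once its terms are fixed. In what I tell you now, the level is ωB97M-V/def2-TZVP//B3LYP-D3(BJ)/def2-SVP in the gas phase and the energies are given in electronic energy, unless something else is named; a barrier is counted from the reactant at its lowest located minimum. On these terms the rearrangement has a 30.6 kcal/mol barrier in electronic energy above the reactant at its lowest located minimum at ωB97M-V/def2-TZVP//B3LYP-D3(BJ)/def2-SVP in the gas phase.

What happens when the geometries stay as they are and the energy is evaluated by other methods? Side by side, on the geometries optimised at B3LYP-D3(BJ)/def2-SVP, the saddle point's and those of the minima on both sides, the barrier in electronic energy above the reactant at its lowest located minimum in the gas phase comes to 21.8 kcal/mol at B3LYP-D3(BJ)/def2-SVP, 30.1 kcal/mol at M06-2X/6-311+G(d,p), 31.1 kcal/mol at M06-2X/def2-TZVP and 30.6 kcal/mol at ωB97M-V/def2-TZVP. Each of these belongs to one and the same saddle point. Counted as a shift from the method of the geometries, set against B3LYP-D3(BJ)/def2-SVP, M06-2X/6-311+G(d,p)//B3LYP-D3(BJ)/def2-SVP raises the barrier, counted from the reactant at its lowest located minimum, by 8.3 kcal/mol, both in electronic energy in the gas phase. With the other basis set, set against B3LYP-D3(BJ)/def2-SVP, M06-2X/def2-TZVP//B3LYP-D3(BJ)/def2-SVP raises the barrier, counted from the reactant at its lowest located minimum, by 9.3 kcal/mol, both in electronic energy in the gas phase.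

What does a surrounding medium do to the height? For a continuum of acetonitrile, going from the gas phase to a conductor-like polarizable continuum model of acetonitrile at B3LYP-D3(BJ)/def2-SVP, in electronic energy, lowers the barrier, counted from the reactant at its lowest located minimum, by 1.6 kcal/mol. In the second description of that solvent, going from the gas phase to the SMD (solvation model based on density) continuum model of acetonitrile at B3LYP-D3(BJ)/def2-SVP, in electronic energy, lowers the barrier, counted from the reactant at its lowest located minimum, by 1.5 kcal/mol. For toluene, going from the gas phase to a conductor-like polarizable continuum model of toluene at B3LYP-D3(BJ)/def2-SVP, in electronic energy, moves the barrier, counted from the reactant at its lowest located minimum, by 0.8 kcal/mol, which counts as about the same.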